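Question: what happens to the bonds when the sulfine `C[C:5](C)=[S+:4][O-:1]` adds to the alkene `[CH2:7]=[C:2](CC)C(=O)OC`, how high is the barrier, and where on the path does the transition state lie?

Answer: the bonds change in a ring of five atoms, O1, S4, C5, C7 and C2. The step as drawn is `C[C:5](C)=[S+:4][O-:1].CC[C:2](C(=O)OC)=[CH2:7]>>CC[C@@:2]1(C(=O)OC)[O:1][S:4][C:5](C)(C)[CH2:7]1`. The step drawn here, read from left to right, is a 1,3-dipolar cycloaddition of a sulfine (a thiocarbonyl oxide) to an alkene.

In the sulfine, C5 carries two methyl groups and is doubly bonded to S4; S4 bears the formal positive charge and is singly bonded to O1, which bears the formal negative charge. In the alkene, C2 carries an ethyl group and the ester group and is doubly bonded to C7, a methylene end. The new bonds are C5-C7 and O1-C2. C5-S4 drops to a single bond, and C7-C2 drops to a single bond. The drawn product holds a five-membered ring. In it O1 is bonded to S4 and C2, S4 to C5, C5 to C7 and C7 to C2. C2 keeps the ethyl and ester groups, and C5 keeps the two methyl groups.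

Three questions are open. How high is the barrier? Where does the transition state lie? Do C5-C7 and O1-C2 change together or one after the other?

For the numbers that now come, barriers are counted from the complex of the two partners; unless something else is named they are given in electronic energy, in the gas phase, at B3LYP-D3(BJ)/def2-SVP. Bond orders are Wiberg bond orders in the IAO basis and charges are IAO charges.

The first stop is the saddle point of the climb. The transition state comes at 37% of the stretch of the path in which the bonds change. There the reaction meets a barrier in electronic energy above the complex of the two partners at B3LYP-D3(BJ)/def2-SVP in the gas phase that comes to 15.3 kcal/mol. Beside it stands a barrier in electronic energy above the complex of the two partners at ωB97M-V/def2-TZVP//B3LYP-D3(BJ)/def2-SVP in the gas phase that comes to 23.3 kcal/mol. Judged by how far the bond changes have come, the transition state is early. Which of the two new bonds has come further at that saddle point? At the transition state, O1-C2 is less advanced than C5-C7. How many stages does the path have? The path runs in one stage.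

Beyond the saddle point, the two new bonds are the thing to watch. Look next at the lengths and bond orders of C5-C7 and O1-C2. 49% into the stretch of the path in which the bonds change, the electronic energy at B3LYP-D3(BJ)/def2-SVP in the gas phase stands at 12.6 kcal/mol above the complex of the two partners; C5-C7 is 1.88 Å long (bond order 0.69), O1-C2 is 2.28 Å long (0.31).

Do the two bonds change together or one after the other? Along the path C5-C7 changes before O1-C2. Where does each reach the middle of its change? C5-C7 reaches half of its change at 39% of the stretch of the path in which the bonds change, and O1-C2 reaches half of its change at 66% of that stretch.

What do the two new bonds look like towards the close of the stretch? 98% into the stretch of the path in which the bonds change, the electronic energy at B3LYP-D3(BJ)/def2-SVP in the gas phase stands at 17.2 kcal/mol below the complex of the two partners; C5-C7 is 1.56 Å long (bond order 0.97), O1-C2 is 1.56 Å long (0.84). The point at 98% of that stretch is not the path's end: its energy stands 11.4 kcal/mol above the minimum at the product end of the path. The calculation gives a reaction energy of -28.6 kcal/mol in electronic energy between the minima at the two ends of the path at B3LYP-D3(BJ)/def2-SVP in the gas phase. Oxidised sulfur needs a larger basis than def2-SVP. This step's reaction energy is better taken from ωB97M-V/def2-TZVP, which on the same geometries gives -25.7 kcal/mol.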